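Which bonds change in the step `C[N+:9](=[CH2:4])[CH-:5]/[CH:3]=[C:6](/CC#N)[CH3:7]>>C[N:9]([CH3:4])/[CH:5]=[CH:3]\[C:6](CC#N)=[CH2:7]`, what does its transition state look like, and how high is its barrier?

The nitrogen N9 bears a methyl group and a formal positive charge. It is double-bonded to C4, a methylene end, and single-bonded to C5, which bears a formal negative charge. C5 is joined to C3, and C3 is double-bonded to C6. C6 carries the methyl carbon C7, which holds H7, and a methylene group that bears the cyano group. As drawn, one bond forms, H7-C4, and one breaks, H7-C7. The drawing also moves the double bonds: N9-C4 drops to a single bond, C3-C5 rises to a double bond, C6-C3 drops to a single bond, and C7-C6 rises to a double bond.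

As drawn, from left to right, this step is a [1,6] shift of hydrogen from a methyl group, cis to the dipole on the far carbon of the vinyl group, to the methylene end of a vinyl azomethine ylide, giving an N-methyl-1-aminodiene.

How long are the two bonds to H7 at the saddle point? The optimised structure has 1.52 Å for H7-C4 and 1.27 Å for H7-C7 at the transition state. For scale, the path starts with H7-C7 measuring 1.12 Å at the reactant end of the path and ends with H7-C4 measuring 1.11 Å at the product end of the path.

How far has each bond come? As the gauge of this, by bond order is meant the Wiberg bond order in the IAO basis, by charge the IAO charge, at B3LYP-D3(BJ)/def2-SVP. The saddle point shows a bond order of 0.35 for H7-C4 at the transition state and a bond order of 0.58 for H7-C7. H7-C4 has made 34% of its change in bond order, and H7-C7 has made 35% of its change in bond order. In short, at the transition state, H7-C7 and H7-C4 are about equally far along. What of the double bonds that move? The calculation shows a bond order of 1.27 for C7-C6 at the transition state and a bond order of 1.41 for C3-C5. Beside these it has a bond order of 1.45 for C6-C3 and a bond order of 1.24 for N9-C4.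

Does H7 carry a different charge on its way across? The calculation has H7 with a charge of 0.13 e at the reactant end of the path and H7 with a charge of 0.13 e at the transition state.

Where between reactant and product does the saddle point lie? The transition state is early, and the path runs in one stage.

Now the energies: energies are given in electronic energy at ωB97M-V/def2-TZVP//B3LYP-D3(BJ)/def2-SVP in the gas phase and a barrier is counted from the minimum at the reactant end of the path, unless something else is named. How high is the step? The calculation gives a barrier of 6.6 kcal/mol at ωB97M-V/def2-TZVP//B3LYP-D3(BJ)/def2-SVP in the gas phase, in electronic energy, above the minimum at the reactant end of the path.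

Where does the step end? The path closes with a -25.5 kcal/mol reaction energy at ωB97M-V/def2-TZVP//B3LYP-D3(BJ)/def2-SVP in the gas phase, in electronic energy, between the minima at the two ends of the path.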